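`C[C:8]1(C)[CH:2]=[C:4](C2OCCO2)[CH:6]=[CH:3][S:9]1>>C[C:8](C)=[CH:2]/[C:4](C1OCCO1)=[CH:6]\[CH:3]=[S:9]`

`C[C:8]1(C)[CH:2]=[C:4](c2cc(F)cc(F)c2)[CH:6]=[CH:3][S:9]1>>C[C:8](C)=[CH:2]/[C:4](c1cc(F)cc(F)c1)=[CH:6]\[CH:3]=[S:9]`

The two reactions shown share their class: either one, taken from left to right as drawn, is a six-electron ring opening of a 2H-thiopyran, in which the bond from sulfur to the saturated ring carbon breaks, to an open-chain thiocarbonyl compound with a cis middle double bond.

The single change between the two structures is the group on C4: a 1,3-dioxolan-2-yl group in the 1,3-dioxolan-2-yl member, a 3,5-difluorophenyl group in the 3,5-difluorophenyl member. The first of these groups is a saturated five-membered ring with two oxygen atoms, joined to C4 through the ring carbon that lies between those oxygens. The second is a benzene ring joined to C4 through one ring carbon, with fluorine on both positions meta to that carbon. On the left-hand side of each reaction stands a six-membered ring of S9, C8, C2, C4, C6 and C3, in which C8 is the saturated ring carbon and carries two methyl groups. On the right-hand side stands an open chain with C8 at one end and S9 at the other. The same bonds change in both members. S9-C8 breaks, and the ring is gone. C8-C2, C4-C6 and S9-C3 each rise to a double bond. C2-C4 and C6-C3 each drop to a single bond. On both sides the changed group stands directly on C4, an atom at one end of C2-C4 and of C4-C6, two bonds from C8 and three bonds from S9.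

Two reaction energies within 1.0 kcal/mol of each other are too close to call; otherwise the more negative one is named as the lower; the structures of reactants and products were optimised once, at B3LYP-D3(BJ)/def2-SVP, and their harmonic frequencies come from that level too; what is compared throughout is the reaction energy at B3LYP-D3(BJ)/def2-SVP in the gas phase; both reaction energies are defined alike: the difference between the reactant and the product, each at its lowest located minimum, with the left-hand side subtracted; in the free energies the temperature is 298.15 K and each molecule is an ideal gas at 1 atm.

The reaction energies in electronic energy are 14.7 kcal/mol (the 1,3-dioxolan-2-yl member) and 13.2 kcal/mol (the 3,5-difluorophenyl member); the 3,5-difluorophenyl member's reaction energy is the lower of the two, by 1.5 kcal/mol.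

In free energy, 12.1 kcal/mol is computed as the reaction energy of the 1,3-dioxolan-2-yl member, 10.7 kcal/mol as that of the 3,5-difluorophenyl member: a difference of 1.4 kcal/mol, and the 3,5-difluorophenyl member lies lower.

The difference, the 3,5-difluorophenyl member's reaction energy less the 1,3-dioxolan-2-yl member's, is what a formal exchange would cost or give: the 3,5-difluorophenyl member's reaction forwards together with the 1,3-dioxolan-2-yl member's backwards.

On going from electronic energy to free energy the reaction energy of the 1,3-dioxolan-2-yl member shifts by -2.6 kcal/mol, the one of the 3,5-difluorophenyl member by -2.5 kcal/mol; the difference reads -1.5 kcal/mol in electronic energy and -1.4 kcal/mol in free energy and so changes by 0.1 kcal/mol.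

The count for this class covers 222 pairs built from 205 reactions: a reaction energy shifts by 2.8 kcal/mol in the median, a difference by 0.3 kcal/mol (sizes only); eight in ten differences change by 0.6 kcal/mol at most; for the 181 pairs that can be ranked in electronic energy, the ranking in free energy is the same in 171, reversed in none and too close to call in 10; that count includes this pair.

If a further pair from the class is to be judged, the difference in electronic energy is kept as the estimate in free energy, with 0.6 kcal/mol either way covering eight cases out of ten; of the 181 ranked pairs the ranking survives in 171; the 0.3 kcal/mol of a difference compares with 2.8 kcal/mol for a reaction energy on its own: at least double; the 0.6 kcal/mol reflects how the differences scatter, not how accurate the harmonic treatment is.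

This pair: a change of 0.1 kcal/mol in the difference, within the 0.6 kcal/mol that covers eight pairs in ten; in electronic energy as in free energy, the lower reaction energy belongs to the 3,5-difluorophenyl member.

How often such an estimate holds was counted on some computed cases of the class; for further cases it may hold less often.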